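Which bonds have to be made and which have to be broken, by their atom labels, in `c1coc([C:9]2=[CH:10][CH2:7][CH2:8][CH:5]=[CH:4]2)c1.N#C/[CH:6]=[CH:11]\C#N>>c1coc(-[c:9]2[cH:4][cH:5][cH:8][cH:7][cH:10]2)c1.N#C[CH2:6][CH2:11]C#N`?

As drawn, from left to right, this step is a transfer of two hydrogens from a dihydroarene to an alkene, drawn as one step.

Two bonds have to form: H7-C6 and H8-C11 are the new bonds of the product side. Two have to break: H7-C7 breaks, and C8-H8 breaks. C7 hands H7 to C6, and C8 hands H8 to C11.

What carries these hydrogens on the left? The molecule that gives them up is a cyclohexadiene, a six-membered carbon ring with a furan ring attached at C9. C7 and C8 are its two methylene carbons, directly bonded to each other, and each of them gives up one of its two hydrogens.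

What takes them up? The second molecule is a dinitrile with one carbon-carbon double bond, C6-C11. Each of C6 and C11 bears one cyano group, and the two groups are drawn on the same side of that double bond.

What stands on the right? The six-membered ring is now a benzene ring, bonded through C9 to the furan ring. The second product is the saturated dinitrile, with a methylene carbon at C6 and another at C11.

Which bonds between carbons differ as drawn? C6-C11 drops to a single bond. C7-C8 gains double-bond character. C7-C10 gains double-bond character. C8-C5 gains double-bond character, and so does C4-C9. C5-C4 and C9-C10, drawn double on the left, are bonds of the benzene ring on the right.

In this class two molecules become two others; energies, geometries and harmonic frequencies alike come from B3LYP-D3(BJ)/def2-SVP, gas phase; a reaction energy here is the product side's energy less the reactant side's, taken between the separate, relaxed molecules of the two sides; 298.15 K, every species an ideal gas at 1 atm.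

The electronic reaction energy of this step, -38.6 kcal/mol, becomes -37.5 kcal/mol in free energy: the correction amounts to +1.1 kcal/mol.

Over 2,071 computed steps of every class in which two molecules become two others (up to 23 non-hydrogen atoms), the median correction is +1.9 kcal/mol, four in five from +0.1 kcal/mol to +3.7 kcal/mol; so a step of no known class is estimated by its electronic reaction energy plus 1.9 kcal/mol, with 1.8 kcal/mol as the margin. A step run backwards has the opposite correction, though, so that estimate holds only for steps like those counted.

Narrowed to this class (42 counted steps) the median correction is +1.2 kcal/mol and four in five fall between +0.2 kcal/mol and +1.7 kcal/mol; the step told here stands inside that range.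

For a further step of the class: add 1.2 kcal/mol to its electronic reaction energy to obtain the one in free energy; margin 1.0 kcal/mol, that range's farthest reach from its median; such a margin covers the correction alone and says nothing of how accurate either reaction energy is.

The coarser rule, worked on this step, gives -36.7 kcal/mol where the calculation has -37.5 kcal/mol: 0.8 kcal/mol apart, inside the coarser rule's margin of 1.8 kcal/mol.

Worked with the class's median, -38.6 kcal/mol plus 1.2 kcal/mol comes to -37.4 kcal/mol, 0.1 kcal/mol from the computed -37.5 kcal/mol, inside the class's margin of 1.0 kcal/mol; on this step the class's rule is the closer of the two.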